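At the transition state of this step, are the two new carbon-carbon bonds equally long?

Drawing first: `O=C1NCCN1C(=O)/[CH:9]=[CH:3]/c1ccc(F)cc1.C1[CH:6]=[CH:5][CH:1]=[CH:8]1.FC(F)(F)c1cc(NC(=S)NC2CCCCC2)cc(C(F)(F)F)c1>>O=C1NCCN1C(=O)[C@@H:9]1[C@@H:3](c2ccc(F)cc2)[C@H:6]2C[C@@H:8]1[CH:1]=[CH:5]2.FC(F)(F)c1cc(NC(=S)NC2CCCCC2)cc(C(F)(F)F)c1`.

The reaction is a Diels-Alder reaction of an unsaturated carbonyl compound with a thiourea beside it.

Who is who: the first molecule in the drawing is the substrate, the second is the cyclopentadiene, and the third is the aryl cyclohexyl thiourea. Reading off the labels, C9 and C3 are the alkene carbons of the substrate. C3 carries the fluorophenyl ring. C9 carries the carbonyl group, and that carbonyl is joined to a ring nitrogen of the cyclic urea. In the cyclopentadiene, C6-C5 and C1-C8 are the double bonds, C5-C1 is the single bond between them, and a methylene group closes the ring between C6 and C8. The thiourea is drawn the same on both sides.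

What must change? C3-C6 forms, and so does C9-C8. C9-C3 becomes a single bond, C6-C5 and C1-C8 each drop to a single bond, and C5-C1 turns into a double bond. In the product, the methylene group bridges C6 and C8.

C3 and C9 carry different groups. Does that difference show up between C3-C6 and C9-C8 in the transition structure? And what do the old bonds of the two partners look like there? Both geometries and energies were computed with the neural network potential OrbMol v2. The potential was built to copy ωB97M-V/def2-TZVPD. Geometries and energies both carry a correction from a small network taught on related steps at the potential's target DFT level.

Lengths come first. On this question, C9-C8 at the transition state, 2.32 Å, is longer than C3-C6, 2.08 Å. Next to that stand C3-C6 at 1.57 Å at the product end and C9-C8 at 1.57 Å at the product end.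

Now the bond orders: GFN2-xTB gave the Wiberg bond orders. Which new bond has the greater order? The calculation gives C3-C6 with a bond order of 0.39 in the transition structure and C9-C8 with a bond order of 0.25. On the alkene side there is C9-C3 with a bond order of 1.39. In the cyclopentadiene part there are C6-C5 with a bond order of 1.41, C5-C1 with a bond order of 1.41 and C1-C8 with a bond order of 1.48.

That leaves the energies: what is the barrier, and where does the step finish?

Counting starts at the path's first minimum, with gas-phase electronic energy; at the start of the path the molecules form one complex.

The calculation gives the step an 18.1 kcal/mol barrier. The step closes with an energy of reaction of -18.2 kcal/mol from one end of the path to the other, where the products stay together as one complex. Only one starting arrangement and conformer of the partners was followed. The drawing leaves out a hydrogen bond from a hydrogen on nitrogen of the aryl cyclohexyl thiourea to a carbonyl oxygen (two bonds from C9), present at all three points. The drawing leaves out a hydrogen bond from another hydrogen on nitrogen of the aryl cyclohexyl thiourea to a carbonyl oxygen (four bonds from C9), present at all three points. The carbonyl group on the alkene lies under the diene (endo), and the other approach is not told here.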